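`CC(C)/[C:8](C)=[S+:6]/[O-:3].CC(=O)[C:9]#[CH:4]`

C8 of the sulfine `CC(C)/[C:8](C)=[S+:6]/[O-:3]` carries a methyl group and an isopropyl group, and no hydrogen. It is double-bonded to S6, and S6 in turn holds O3. As drawn, S6 has a positive formal charge and O3 a negative one, and the isopropyl group stands trans to O3, with the methyl group cis to it. The three atoms C8, S6 and O3 are the dipole, with carbon at one end and oxygen at the other.

The partner is the alkyne `CC(=O)[C:9]#[CH:4]`. Its triple bond runs from C9 to C4. C9 carries an acetyl group, whose carbonyl carbon is joined directly to the triple bond, and C4 carries a single hydrogen, so this is a terminal alkyne with one substituent.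

The two molecules join end to end. Two bonds form in the same step: C8-C9, between the carbon end of the dipole and the substituted carbon of the alkyne, and O3-C4, between the oxygen end and the carbon that bears the hydrogen. C8-S6 drops to a single bond, and C9-C4 drops to a double bond.

The product `CC(=O)[C:9]1=[CH:4][O:3][S:6][C@:8]1(C)C(C)C` is drawn without formal charges and has a five-membered ring, which runs C9, C4, O3, S6, C8 and back to C9, with oxygen and sulfur as neighbours. The acetyl group stays on C9, now a ring alkene carbon, and stands outside the ring. The hydrogen stays on C4, which now stands between C9 and O3. The methyl and isopropyl groups both stay on C8. That carbon now holds four different groups, namely methyl, isopropyl, S6 and C9, and the product is drawn as one of its two mirror forms.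

This reaction's class has a card, which rests on 33 reactions of our own computing; each is, as drawn, a 1,3-dipolar cycloaddition of a sulfine (a thiocarbonyl oxide) to an alkyne, and has a path that joins its two ends; all of them are computed here along the path that bonds the substituted carbon of the alkyne to the carbon end of the dipole, and vary in the group trans to the oxygen on the thiocarbonyl S-oxide's methyl-bearing carbon and in the group on the triple bond. A barrier counts from the separated molecules; all energies are electronic, at ωB97M-V/def2-TZVP//B3LYP-D3(BJ)/def2-SVP in the gas phase. The card's barriers have a median of 19.5 kcal/mol; eight of ten lie between 17.0 kcal/mol and 23.7 kcal/mol. Tried on its own members, each left out in turn, the median of the others misses the calculated barrier by 1.9 kcal/mol on the mean; 64% of these estimates lie within two kcal/mol. Left out in its turn, this reaction is given 19.5 kcal/mol. Its calculated barrier is 18.1 kcal/mol. That lies inside the span of the card's middle eight tenths. The estimate missed by 1.4 kcal/mol, too high; that is about as large as the card's mean error of 1.9 kcal/mol. At the saddle point, C8-C9 measures 2.32 Å to 2.54 Å in eight of ten of the card's reactions, 2.41 Å by the card's estimate and 2.76 Å in the calculation; O3-C4 measures 1.90 Å to 2.04 Å in eight of ten of the card's reactions, 1.98 Å by the card's estimate and 1.72 Å in the calculation. By how far its bonds have changed, this is an early transition state.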